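In `C/[N:7]=[CH:5]/[CH:8]=[C:3](/c1cc(F)cc(F)c1)[O:1][C:6](C)=O>>C[N:7](/[CH:5]=[CH:8]\[C:3](c1cc(F)cc(F)c1)=[O:1])[C:6](C)=O` one bond has to be made, N7-C6, and one has to be broken, O1-C6. Both bonds meet at C6, the carbonyl carbon of the acetyl group, which carries a methyl group and its own carbonyl oxygen on both sides of the arrow. So the acetyl group changes its host: it leaves O1 and settles on N7.

What becomes of the chain that links O1 to N7? On the left the chain runs N7, C5, C8, C3, O1, with a double bond from N7 to C5, a single bond from C5 to C8, a double bond from C8 to C3 and a single bond from C3 to O1. On the right each of these four links has changed. C5-C8 rises to a double bond and C3-O1 rises to a double bond. N7-C5 drops to a single bond and C8-C3 drops to a single bond.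

What do the atoms of the chain carry? N7 keeps its methyl group; an imine nitrogen on the left, it is an amide nitrogen on the right, with three single bonds to carbon. C3 keeps its phenyl ring with two fluorine atoms. O1, an ester oxygen on the left, is a ketone oxygen on the right. C5 and C8 each carry one hydrogen on both sides of the arrow. Neither structure has a formal charge.

Where do the ends of the chain stand as drawn? On the left, C5 and O1 stand on the same side of the double bond C8-C3. On the right, N7 and C3 stand on the same side of the double bond C5-C8. All six changes belong to this one step, and one saddle point lies between the two structures.

How high is that saddle point, counted from the left-hand structure?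

Each number in a solvent rests on single points at the gas-phase geometries, in electronic energy at B3LYP-D3(BJ)/def2-SVP, and is set against the gas phase; the barrier is counted from the minimum at the reactant end of the path; up to 0.5 kcal/mol counts as about the same. The calculation gives the hand-over of C6 from O1 to N7 a barrier of 7.3 kcal/mol in the gas phase. In acetonitrile the conductor-like model lowers the barrier by 1.9 kcal/mol and SMD lowers it by 2.0 kcal/mol. In toluene the conductor-like model lowers the barrier by 1.0 kcal/mol and SMD lowers it by 1.2 kcal/mol. Acetonitrile leaves the barrier 0.9 kcal/mol below where toluene leaves it, both in the conductor-like model.

By charge is meant the IAO charge. The labelled atoms are N7, C5, C8, C3 and O1 of the chain and C6 of the acetyl group, and at them N7-C6 forms, O1-C6 breaks, C5-C8 and C3-O1 rise to double bonds, and N7-C5 and C8-C3 drop to single bonds. Signs aside, the labelled atoms bear about as much charge at the transition state as at the reactant end of the path. Take 100 steps computed alike whose labelled atoms bear about as much charge, signs aside, at the transition state: acetonitrile in the conductor-like model lowers the barrier in 46 of them, leaves it about the same in 36 and raises it in 18; this step is among the 46 with the lower barrier; in SMD acetonitrile lowers this step's barrier.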